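`CO[C:5]1=[C:6](C)[CH2:2][S:8](=O)(=O)[CH2:1]1>>CO[C:5]([C:6](C)=[CH2:2])=[CH2:1].O=[S:8]=O`

`COC(OC)[C:5]1=[C:6](C)[CH2:2][S:8](=O)(=O)[CH2:1]1>>COC(OC)[C:5]([C:6](C)=[CH2:2])=[CH2:1].O=[S:8]=O`

Taken from left to right as drawn, the one reaction is a cheletropic loss of sulfur dioxide from a 3-sulfolene to a diene and so is the other.

The methoxy member and the dimethoxymethyl member start from the same kind of ring and give off the same small molecule. On the left-hand side of each stands a five-membered ring of four carbons and one sulfur, the sulfur bearing two oxygens. Going round it, the atoms run C1, C5, C6, C2, S8, with a methyl group on C6 and a double bond between C5 and C6. On the right-hand side of each stand two separate molecules: sulfur dioxide, made of S8 and its two oxygens, and an open-chain diene whose backbone runs C1, C5, C6, C2. Two bonds are gone: C2-S8 and C1-S8 break, which opens the ring. C2-C6 rises to a double bond, C5-C1 rises to a double bond, and C6-C5 drops to a single bond. The one group that differs stands on C5: in the methoxy member a methoxy group, bonded through its oxygen; in the dimethoxymethyl member a dimethoxymethyl group, bonded through a carbon that carries two methoxy groups. C5 is an end of both C6-C5 and C5-C1, so on each side of each reaction the group sits on an atom whose bonds change, next to C1 and C6.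

The reaction energies compared are electronic ones, for the gas phase; the structures of reactants and products were optimised once, at B3LYP-D3(BJ)/def2-SVP, and both levels use them; two reaction energies within 1.0 kcal/mol of each other are too close to call; otherwise the more negative one is named as the lower; both reaction energies are defined alike: the difference between the separate, relaxed molecules of the two sides, with the left-hand side subtracted.

At B3LYP-D3(BJ)/def2-SVP the methoxy member shows a reaction energy of 5.0 kcal/mol, the dimethoxymethyl member one of 11.1 kcal/mol, so that the methoxy member lies 6.1 kcal/mol lower.

At B3LYP-D3(BJ)/def2-TZVP the reaction energy of the methoxy member is 10.8 kcal/mol and that of the dimethoxymethyl member 15.0 kcal/mol; the difference comes to 4.2 kcal/mol, and the lower value belongs to the methoxy member.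

The difference, the dimethoxymethyl member's reaction energy less the methoxy member's, is itself a reaction energy: that of a formal exchange, the dimethoxymethyl member's reaction run forwards and the methoxy member's run backwards.

As the level changes, the methoxy member's reaction energy shifts by +5.8 kcal/mol, the dimethoxymethyl member's by +3.9 kcal/mol; that takes the difference from +6.1 kcal/mol to +4.2 kcal/mol: a change of 1.9 kcal/mol.

In this class, where 397 pairs of 293 reactions are counted, by size, reaction energies shift by 4.3 kcal/mol in the median and differences change by 0.5 kcal/mol; eight in ten differences change by no more than 1.1 kcal/mol; a lower member is named at B3LYP-D3(BJ)/def2-SVP in 300 pairs; at B3LYP-D3(BJ)/def2-TZVP that member stays lower in 274, gives way in none, and the call is too close in 26; this pair was itself counted.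

If a further pair from the class is to be judged, the difference at B3LYP-D3(BJ)/def2-SVP is kept as the estimate at B3LYP-D3(BJ)/def2-TZVP, with 1.1 kcal/mol either way covering eight cases out of ten; in 274 of the 300 ranked pairs the lower member stays the same; for a single reaction energy the median shift is 4.3 kcal/mol, two times the difference's 0.5 kcal/mol or more; the counts compare one setting with the other and give no verdict on either level.

This pair: a change of 1.9 kcal/mol in the difference, outside the 1.1 kcal/mol that covers eight pairs in ten; and the methoxy member keeps the lower reaction energy from B3LYP-D3(BJ)/def2-SVP to B3LYP-D3(BJ)/def2-TZVP.

How often such an estimate holds was counted on some computed cases of the class; for further cases it may hold less often.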